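`C/[N+:8]([CH2-:3])=[CH:4]/[C:2](C)=O.C[Se][CH:1]=[CH2:9]>>C[Se][C@@H:1]1[C@@H:4]([C:2](C)=O)[N:8](C)[CH2:3][CH2:9]1`

`C/[N+:8]([CH2-:3])=[CH:4]/[C:2](C)=O.C[CH:1]=[CH2:9]>>C[N:8]1[CH2:3][CH2:9][C@H:1](C)[C@H:4]1[C:2](C)=O`

The two reactions drawn here belong to one class: read from left to right, each is a 1,3-dipolar cycloaddition of an azomethine ylide to an alkene.

One group separates the two structures: on C1 of the alkene, the methylseleno member carries a methylseleno group, bound through selenium, and the methyl member carries a methyl group. The alkene is methyl vinyl selenide in the methylseleno member and propene in the methyl member; in both, C1 is doubly bonded to the terminal methylene carbon C9. The ylide is the same molecule in both members. Its methylene end C3, with a formal negative charge, is bonded to N8, which bears a formal positive charge and a methyl group; N8 is doubly bonded to C4, and C4 carries a hydrogen and an acetyl group, attached through the carbonyl carbon C2. In both reactions two bonds form, C4-C1 and C3-C9, and C1-C9 and N8-C4 each drop to a single bond; the drawing has no bond that breaks. C1, the atom that holds the varied group, is itself one end of the new bond C4-C1. Each product is a saturated five-membered ring with one nitrogen, a pyrrolidine. Its ring runs through N8, C3, C9, C1 and C4, with the methyl group on N8, the acetyl group on C4 and the varied group on C1.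

A gap is called only where it is larger than 1.0 kcal/mol; both members' barriers are counted from the separated molecules; one set of geometries, from B3LYP-D3(BJ)/def2-SVP, serves both levels; the barriers are told in electronic energy, in the gas phase.

The methylseleno member's barrier stands at 3.4 kcal/mol and the methyl member's at 6.7 kcal/mol at M06-2X/def2-TZVP; the methylseleno member's is the lower by 3.3 kcal/mol.

The methylseleno member comes to a barrier of 2.9 kcal/mol at ωB97M-V/def2-TZVP, the methyl member to one of 6.7 kcal/mol, a gap of 3.8 kcal/mol with the methylseleno member as the lower.

With the change of level the methylseleno member's barrier moves by -0.5 kcal/mol and the methyl member's by 0.0 kcal/mol; with its sign, as the methyl member's barrier less the methylseleno member's, the gap reads +3.3 kcal/mol and then +3.8 kcal/mol: a move of 0.5 kcal/mol.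

Across 93 counted pairs of 110 reactions in this class, by size, the median move is 0.2 kcal/mol for a barrier and 0.2 kcal/mol for a gap, and eight gaps of ten move by 0.4 kcal/mol or less; where the gap is called at M06-2X/def2-TZVP, in 60 pairs, the order holds at ωB97M-V/def2-TZVP in 56, turns in none and is too close to call in 4; this pair is among those counted.

For a further pair of this class, the estimate of the gap at ωB97M-V/def2-TZVP is the gap at M06-2X/def2-TZVP, to within 0.4 kcal/mol in eight cases of ten; a single barrier moves no further here than a gap: 0.2 kcal/mol in the median against 0.2 kcal/mol; what is counted is how the change of level carries through a pair, not the error of either level.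

This pair's own move of the gap, 0.5 kcal/mol, lies beyond the 0.4 kcal/mol of eight in ten; the methylseleno member has the lower barrier at M06-2X/def2-TZVP and at ωB97M-V/def2-TZVP alike: the order holds.

How often such an estimate holds was counted on some computed cases of the class; for further cases it may hold less often.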